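Bonds to make and break, straight off `N#CC[N:9]=[N+:3]=[N-:5].CC(C)(C)[CH:6]=[CH2:1]>>CC(C)(C)[C@H:6]1[N:5]=[N:3][N:9](CC#N)[CH2:1]1`: N9-C1 forms, N5-C6 forms, N9-N3 drops to a single bond, and C1-C6 drops to a single bond.

The step drawn here, read from left to right, is a 1,3-dipolar cycloaddition of an azide to an alkene.

Going through the partners for my own reference. The azide is `N#CC[N:9]=[N+:3]=[N-:5]`. Its three nitrogens make a chain: N9, then N3 in the middle, then N5 at the end. As drawn, N3 carries the formal plus charge, N5 carries the formal minus charge, and N9 is doubly bonded to N3. N9 is the nitrogen with a substituent: a methylene group, which in turn carries a cyano group. N5 carries nothing beyond N3.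

The alkene is `[CH2:1]=[CH:6]C(C)(C)C`. C1 is the methylene end of the double bond, with two hydrogens and no substituent. C6 is the other end, with one hydrogen and a tert-butyl group. The quaternary carbon of that group stands directly on C6 and bears three methyl groups.

Now who bonds to whom. N9, the substituted nitrogen, goes to C1, the unsubstituted end of the alkene. N5, the bare end of the azide, goes to C6, the carbon with the tert-butyl group. Nothing in this step is a bond that breaks outright: each of N9, N5, C1 and C6 keeps its old neighbours and takes on one new neighbour. N3 takes on no new neighbour and stays between N9 and N5. N3-N5 is drawn double on both sides of the arrow. At the saddle point the reacting atoms N9, N3, N5, C6 and C1 form a ring of five atoms.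

The product is `CC(C)(C)[C@@H:6]1[CH2:1][N:9](CC#N)[N:3]=[N:5]1`. Its ring runs C6, N5, N3, N9, C1 and back to C6: five atoms, three of them nitrogen and two carbon. The double bond of the ring lies between N5 and N3, and the formal charges of the azide are gone from the drawing. C6 is a stereocentre, drawn with one configuration. The product carries the cyano-bearing methylene on N9, the tert-butyl group on C6, and two hydrogens on C1.

How far a bond has come means the share that it has made of its change in Wiberg bond order between the path's two ends; energies are electronic, at B3LYP-D3(BJ)/def2-SVP, in the gas phase, counted from the complex of the two partners. The barrier comes to 17.8 kcal/mol, the reaction energy to -28.1 kcal/mol. The saddle point has N9-C1 at 2.19 Å (bond order 0.31) and N5-C6 at 2.19 Å (bond order 0.33). On the mean the two forming bonds have come 32% of their way at the saddle point; the 434 steps of its class computed alike show a median of 35%, eight of ten between 26% and 39%: this step lies inside that span. These steps split at their median reaction energy, -21.0 kcal/mol: the more downhill half has its saddle points at a median of 34%, the other half at 37%: in this class the bonds have come less far at the saddle points of the more downhill steps; this step is of the more downhill half. Beside two other classes computed alike, from the most downhill on, each with its median reaction energy and the median of how far the bonds have come at its saddle points: a Diels-Alder reaction, 3,848 steps: -34.9 kcal/mol, 35%; this step's class, 434 steps: -21.0 kcal/mol, 35%; a Cope rearrangement, 509 steps: -2.0 kcal/mol, 49%. Within 9 points of the median of this step's class: there lie eight of ten or more of its steps, and so much a next step of the class has to allow for; less far the more downhill that next step is.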